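Exam question: trace the step drawn below from its reactant end to the ring it produces, saying which bonds change, where the transition state lies and how the new bonds share the path.

The step is drawn as `[CH2:8]=[N+:2]=[N-:6].COc1ccc(/[N:7]=[CH:4]/C)cc1>>COc1ccc([N:7]2[N:6]=[N:2][CH2:8][C@@H:4]2C)cc1`. As drawn, from left to right, this step is a 1,3-dipolar cycloaddition of a diazo compound to an imine.

As drawn, the reactant end holds two separate molecules. One, `[CH2:8]=[N+:2]=[N-:6]`, is a chain of three atoms: the methylene carbon C8 is bonded to N2, and N2 is bonded to the terminal N6. N2 carries the formal positive charge and N6 the formal negative charge. The other, `COc1ccc(/[N:7]=[CH:4]/C)cc1`, has a double bond between C4 and N7. C4 carries a methyl group and one hydrogen, and N7 carries a benzene ring with a methoxy group in the para position.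

On the right of the arrow stands one molecule, `COc1ccc([N:7]2[N:6]=[N:2][CH2:8][C@@H:4]2C)cc1`, with a five-membered ring made of N7, N6, N2, C8 and C4. C4 keeps its methyl group and N7 keeps its ring substituent. Comparing the two sides, two bonds form: C8-C4 joins the two carbon atoms, and N6-N7 joins the two nitrogen atoms. C8-N2 drops to a single bond, and C4-N7 drops to a single bond. The drawing leaves open how the energy runs and how the new bonds share the path.

The path itself comes next. Unless the sentence names something else, read every energy as electronic energy at B3LYP-D3(BJ)/def2-SVP in the gas phase and every barrier as measured from the complex of the two partners. Bond orders are Wiberg bond orders in the IAO basis and charges are IAO charges.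

The atom pairs to look at are C8 with C4 and N6 with N7, the ends that have to meet. Once 2% of the stretch of the path in which the bonds change lies behind, the electronic energy at B3LYP-D3(BJ)/def2-SVP in the gas phase has come to 8.1 kcal/mol above the complex of the two partners; C8-C4 measures 2.53 Å (bond order 0.09), N6-N7 measures 2.63 Å (0.04).

Where does the transition state lie? The transition state lies at 25% of the stretch of the path in which the bonds change. This saddle point stands at a barrier of 18.0 kcal/mol in electronic energy above the complex of the two partners at B3LYP-D3(BJ)/def2-SVP in the gas phase. The same structure carries a barrier of 20.3 kcal/mol in electronic energy above the complex of the two partners at ωB97M-V/def2-TZVP//B3LYP-D3(BJ)/def2-SVP in the gas phase.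

How far have the two forming bonds come at the transition state? The two forming bonds have made 34% of their change in bond order at the transition state, on average: by that measure (under 40% early, over 60% late) it is early; where it lies on the way, in per cent of the stretch, is another measure. Which of them has come further there? C8-C4 is further along than N6-N7 at the transition state.

Do the two new bonds change together or one after the other? Along the path N6-N7 lags behind C8-C4. C8-C4 has made half of its change by 26% of the stretch of the path in which the bonds change, and N6-N7 has made half of its change by 53% of that stretch. Along the path the bonds change in one stage.

The bond to look at now is N6-N7, which closes the ring. Once 74% of the stretch of the path in which the bonds change lies behind, the electronic energy at B3LYP-D3(BJ)/def2-SVP in the gas phase has come to 7.9 kcal/mol below the complex of the two partners; C8-C4 measures 1.53 Å (bond order 0.98), N6-N7 measures 1.51 Å (0.95).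

The point at 74% of that stretch is not the path's end: its energy stands 14.5 kcal/mol above the minimum at the product end of the path. The step has a reaction energy that comes to -22.4 kcal/mol in electronic energy between the minima at the two ends of the path at B3LYP-D3(BJ)/def2-SVP in the gas phase.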